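Start with what the drawing of `C/[CH:3]=[CH:4]\[CH2:9][O:8]/[CH:7]=[CH:2]/Br` shows. C2 carries the bromine and is doubly bonded to C7, which is attached to the ether oxygen O8. O8 is tied to the methylene carbon C9, C9 to C4, and C4 is doubly bonded to C3, which carries the methyl group. The six atoms C2, C7, O8, C9, C4 and C3 make one unbroken chain with a double bond at each end. In the product `C[C@@H:3]([CH:4]=[CH2:9])[C@H:2](Br)[CH:7]=[O:8]` the chain has been re-stitched. C2-C3 forms. O8-C9 breaks. C7-O8 rises to a double bond, giving the aldehyde, and C9-C4 rises to a double bond, giving the terminal vinyl group. C2-C7 drops to a single bond and C4-C3 drops to a single bond. C2 and C3 become the two new stereocentres. In the calculation the reacting atoms sit in a ring of six atoms at the transition state, of chair shape.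

What would one say from the structures alone? The forecaster reasoned that this is a pericyclic shift with a single transition state, so the path should run in one stage. The forecaster thought that the bromine on C2 should steady negative charge building at that carbon. It reasoned that the methyl group on C3 should steady positive character in the allyl part, so the barrier was expected to lie somewhat under that of the unsubstituted parent. On timing, the forecaster argued that the oxygen would keep its grip on C9 until the new carbon-carbon bond had partly developed, so C2-C3 was expected to change before O8-C9. The forecaster judged that turning an enol ether into a carbonyl compound releases energy, so the transition state should be early.

Now follow the path from the reactant end. Two conventions are needed beforehand: unless something else is named, an energy here is an electronic energy at B3LYP-D3(BJ)/def2-SVP in the gas phase, and a barrier is counted from the minimum at the reactant end of the path, and charges are IAO charges and bond orders are Wiberg bond orders in the IAO basis.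

The place to look at the start is the gap between the two carbon ends and the ether link across the ring. 1% into the stretch of the path in which the bonds change, the electronic energy at B3LYP-D3(BJ)/def2-SVP in the gas phase stands at 9.7 kcal/mol above the minimum at the reactant end of the path; C2-C3 is 2.75 Å long (bond order 0.03), O8-C9 is 1.50 Å long (0.86).

Next, look at the same two bonds at the middle of the stretch. 50% into that stretch the energy stands at 21.7 kcal/mol; C2-C3 is 2.32 Å long (bond order 0.38), O8-C9 is 2.09 Å long (0.26).

Where is the top of the hill between these points? In the calculation the transition state comes at 40% of the stretch of the path in which the bonds change. At that spot O8-C9 is further along than C2-C3 at the transition state.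

How are the two bond changes spaced along the way? O8-C9 reaches half of its change at 34% of the stretch of the path in which the bonds change. For its partner, C2-C3 reaches half of its change at 59% of that stretch.

That brings up the sequence. The blind forecast that C2-C3 would change before O8-C9 along the path does not hold: along the path C2-C3 lags behind O8-C9.

The forecast that the transition state would be early does not hold: judged by how far the bond changes have come, the transition state is central.

As for the outline of the path, the forecast that the path would run in one stage holds: the path runs in one stage.

How high is the top? The path's own level yields a barrier of 22.8 kcal/mol in electronic energy above the minimum at the reactant end of the path at B3LYP-D3(BJ)/def2-SVP in the gas phase. A single-point energy on the same geometries comes out as a barrier of 28.9 kcal/mol in electronic energy above the minimum at the reactant end of the path at ωB97M-V/def2-TZVP//B3LYP-D3(BJ)/def2-SVP in the gas phase.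

On the height, the blind forecast of 25.0 kcal/mol for the barrier in electronic energy above the minimum at the reactant end of the path at B3LYP-D3(BJ)/def2-SVP in the gas phase lies 2.2 kcal/mol over the calculated value.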